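`C[CH2:1][OH:9].Clc1ccccc1[CH:7]=[O:6]`

One thing differs between my two aldehydes: the aryl group on C7. One is the 2-chlorophenyl member, `O=Cc1ccccc1Cl`. The other is the 3-cyanophenyl member, `N#Cc1cccc(C=O)c1`. The partner is ethanol in both, `CCO`.

I write out the two reactions. For the 2-chlorophenyl member: `C[CH2:1][OH:9].Clc1ccccc1[CH:7]=[O:6]>>C[CH:1]=[O:9].Clc1ccccc1[CH2:7][OH:6]`. For the 3-cyanophenyl member: `C[CH2:1][OH:9].N#Cc1cccc([CH:7]=[O:6])c1>>C[CH:1]=[O:9].N#Cc1cccc([CH2:7][OH:6])c1`.

Now I read the labels. H1 leaves C1 and lands on C7. H9 leaves O9 and lands on O6. Two bonds form and two break. C1-O9 rises to a double bond. C7-O6 drops to a single bond.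

Where is the change? The aryl group hangs directly on C7, an atom that gains a bond. In the 2-chlorophenyl member the chlorine sits on the ring carbon next to the one bearing C7. In the 3-cyanophenyl member the cyano group sits one ring carbon beyond that.

I have three questions. Does the group on C7 shift the barrier? What happens at the saddle point? Where does each reaction end?

I fix the convention for energies: unless the sentence names something else, read every energy as electronic energy at ωB97M-V/def2-TZVP on geometries from B3LYP-D3(BJ)/def2-SVP in the gas phase and every barrier as measured from the separated molecules. Now the barrier. In the calculation, from the 3-cyanophenyl member to the 2-chlorophenyl member the barrier in electronic energy above the separated molecules at ωB97M-V/def2-TZVP//B3LYP-D3(BJ)/def2-SVP in the gas phase goes down by 2.3 kcal/mol, from 28.1 kcal/mol to 25.8 kcal/mol.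

Next, the transition states. I start at C7, where the group sits, with H1-C7. Then I take H9-O6, on the other end of the same carbonyl. Then come the two bonds that break, H1-C1 and O9-H9. I need a yardstick for progress: the bond orders are of Wiberg's kind, in the IAO basis, at B3LYP-D3(BJ)/def2-SVP.

I set the two saddle points side by side: the two members are about the same in the H1-C7 distance, the H9-O6 distance, the H1-C1 distance, the O9-H9 distance, the share of its change in bond order that H1-C7 has made, the share of its change in bond order that H9-O6 has made, the share of its change in bond order that H1-C1 has made and the share of its change in bond order that O9-H9 has made, all at the transition state.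

Now I look inside each member. At the transition state of the 3-cyanophenyl member, H1-C7, H9-O6, H1-C1 and O9-H9 are about equally far along. Likewise, H1-C7, H9-O6, H1-C1 and O9-H9 are about equally far along at the transition state of the 2-chlorophenyl member. I place them on the path: the transition state is central in both members.

Where does each reaction end? The 2-chlorophenyl side comes to a reaction energy of -0.1 kcal/mol in electronic energy between the separate, relaxed molecules of the two sides at ωB97M-V/def2-TZVP//B3LYP-D3(BJ)/def2-SVP in the gas phase for the 2-chlorophenyl member. The 3-cyanophenyl side comes to a reaction energy of 0.9 kcal/mol in electronic energy between the separate, relaxed molecules of the two sides at ωB97M-V/def2-TZVP//B3LYP-D3(BJ)/def2-SVP in the gas phase for the 3-cyanophenyl member.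

One check remains, the barrier from the geometry calculation itself: the barrier in electronic energy above the separated molecules at B3LYP-D3(BJ)/def2-SVP in the gas phase for the 3-cyanophenyl member, 19.9 kcal/mol, is higher than that for the 2-chlorophenyl member, 17.8 kcal/mol.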